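Much of this step can be read from the drawing. In `Clc1ccc([C:4]#[CH:3])cc1` the triple bond C4-C3 has the chlorophenyl ring on C4, while C3 is the terminal carbon and carries its own hydrogen. In `C[S:8][OH:2]` the sulfur S8 bears a methyl group and O2, and O2 bears H2. The step as drawn is `Clc1ccc([C:4]#[CH:3])cc1.C[S:8][OH:2]>>C[S@:8](/[CH:3]=[CH:4]/c1ccc(Cl)cc1)=[O:2]`. As drawn, from left to right, this step is a syn addition of a sulfenic acid to an alkyne over five centres, giving the vinyl sulfoxide. Two bonds form, C4-H2 and C3-S8, and one breaks, O2-H2. H2 passes from O2 to C4, and S8 ends on C3, the carbon that keeps its own hydrogen. The methyl group stays on S8 and the ring stays on C4. C4-C3 is drawn triple on the left and double on the right, and the link between sulfur and oxygen is drawn single on the left and double on the right. In the product `C[S@@:8](=[O:2])/[CH:3]=[CH:4]/c1ccc(Cl)cc1` the drawing has the sulfur and the ring trans across that double bond. The reacting atoms are H2, O2, S8, C3 and C4, five in all. All of this comes from the structures; how the changes are spread along the path is a matter for the calculation.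

What follows is electronic energy at B3LYP-D3(BJ)/def2-SVP in the gas phase, with each barrier counted from the complex of the two partners, wherever nothing else is named. Throughout, the bond orders are of Wiberg's kind, in the IAO basis. The atoms to watch are H2 and S8: the point at 2% of the stretch of the path in which the bonds change has an electronic energy at B3LYP-D3(BJ)/def2-SVP in the gas phase of 10.0 kcal/mol above the complex of the two partners, with 1.98 Å for C4-H2 (bond order 0.06), 2.85 Å for C3-S8 (0.07), 0.99 Å for O2-H2 (0.80).

Where does the transition state lie? 49% of the stretch of the path in which the bonds change lies before the transition state. Judged by how far the bond changes have come at the transition state, 39% on average (under 40% early, over 60% late), the transition state is early; the per cent of the stretch says where it lies on the way, which is another measure. How high does the path climb there? The calculation gives a 19.0 kcal/mol barrier at B3LYP-D3(BJ)/def2-SVP in the gas phase, in electronic energy, above the complex of the two partners. Beside it stands a 20.8 kcal/mol barrier at ωB97M-V/def2-TZVP//B3LYP-D3(BJ)/def2-SVP in the gas phase, in electronic energy, above the complex of the two partners.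

The path runs in one stage. Do O2-H2 and C4-H2, the two bonds that share H2, change together or one after the other? Along the path O2-H2 and C4-H2 change together. O2-H2 and C4-H2 are about equally far along at the transition state. How far along the stretch has each of them made half of its change? O2-H2 has made half of its change by 52% of the stretch of the path in which the bonds change, and C4-H2 has made half of its change by 52% of that stretch. And C3-S8, the bond that joins S8 to the terminal carbon? C3-S8 has made half of its change by 50% of that stretch.

The bonds to read next are O2-H2 and C3-S8: the point at 76% of the stretch of the path in which the bonds change has an electronic energy at B3LYP-D3(BJ)/def2-SVP in the gas phase of 0.1 kcal/mol above the complex of the two partners, with 1.11 Å for C4-H2 (bond order 0.82), 2.05 Å for C3-S8 (0.74), 1.72 Å for O2-H2 (0.10). From the point at 76% of that stretch the energy has 16.7 kcal/mol yet to fall to the minimum at the product end of the path. Over the whole path the calculation finds a reaction energy of -16.6 kcal/mol at B3LYP-D3(BJ)/def2-SVP in the gas phase, in electronic energy, between the minima at the two ends of the path. The def2-SVP basis is too small for the bonds of oxidised sulfur. With the geometries unchanged, a better level, ωB97M-V/def2-TZVP, gives this step a reaction energy of -25.0 kcal/mol.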